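Notes to self, reading the drawing. In `COc1ccccc1[N+:3]([CH-:2][CH:7]=[CH2:6])=[CH2:4]>>COc1ccccc1[N:3]1[CH:2]=[CH:7][CH2:6][CH2:4]1` N3 carries an ortho-methoxyphenyl group, a double bond to C4 and a single bond to C2. The formal charges sit next to each other: plus on N3, minus on C2. C4 is a methylene end with two hydrogens and nothing else. C2 bears one hydrogen and the vinyl group, whose inner carbon C7 has one hydrogen and whose outer carbon C6 is a second methylene end. The methoxy group stands on the aryl ring carbon next to the one bonded to N3, and no bond of that ring or of the methoxy group changes in this step. The reacting part is an open chain of five atoms, C4, N3, C2, C7, C6, with a methylene carbon at each end.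

The step drawn here, read from left to right, is a 1,5-electrocyclisation of a C-vinyl azomethine ylide.

Now the bonds, one at a time. The two chain ends join: C4-C6 forms, and it is the one new bond of the step. Nothing breaks outright. N3-C4 drops to a single bond. C7-C6 drops to a single bond as well, and C2-C7 rises to a double bond. No hydrogen moves. The product, `COc1ccccc1[N:3]1[CH:2]=[CH:7][CH2:6][CH2:4]1`, is neutral as drawn. What is new in it is a five-membered ring of N3, C2, C7, C6 and C4: N3 now bears the aryl group and two single ring bonds, C2 and C7 share the ring's one double bond, and C4 and C6 are ring methylene carbons joined to each other.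

Electronic energies in the gas phase, barriers from the reactant at its lowest located minimum; both levels on geometries from B3LYP-D3(BJ)/def2-SVP. 9.5 kcal/mol at B3LYP-D3(BJ)/def2-SVP, 10.6 kcal/mol at B3LYP-D3(BJ)/def2-TZVP: this step's barrier moves by +1.1 kcal/mol between the two. Of its class 93 steps are computed alike: for them that move has a median of +0.5 kcal/mol, and eight of ten lie between +0.3 kcal/mol and +1.0 kcal/mol: this step lies over the upper end of that span. Between B3LYP-D3(BJ)/def2-SVP and B3LYP-D3(BJ)/def2-TZVP the class's median move is small, +0.5 kcal/mol: on a next step of this class computed alike it is the allowance that counts: 0.5 kcal/mol around the barrier at B3LYP-D3(BJ)/def2-SVP with the median added, as in eight of ten or more of these steps. For this step the sum did not come within the allowance: 10.0 kcal/mol, 0.6 kcal/mol from its barrier at B3LYP-D3(BJ)/def2-TZVP; taken as it is, the barrier at B3LYP-D3(BJ)/def2-SVP misses that at B3LYP-D3(BJ)/def2-TZVP by 1.1 kcal/mol; this step is itself among the 93 steps counted.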